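Start at the reactant end of the path, with two separate molecules and every bond as drawn: `c1ccc([N-:6][N+:1]#[CH:9])cc1` and `FC(F)C[C:7]#[CH:4]`. In the first, a phenyl ring is attached to N6, N6 is joined to N1, and N1 is joined to C9, a carbon with one hydrogen on it. N6 carries the negative formal charge and N1 the positive one. The second is a terminal alkyne: C4 is the end carbon, with its hydrogen, and C7 carries a methylene group, which leads to a carbon with two fluorines on it. The compound I want from these two is `FC(F)C[c:7]1[n:6](-c2ccccc2)[n:1][cH:9][cH:4]1`.

The step drawn here, read from left to right, is a 1,3-dipolar cycloaddition of a nitrile imine to an alkyne.

Reading the drawing, two new bonds form: C9-C4 and N6-C7. The phenyl ring stays on N6, and the side chain stays on C7. The product has a five-membered ring with both nitrogens in it, next to each other. N6 is bonded to C7 and N1, and C9 is bonded to N1 and C4, so the ring runs C7, N6, N1, C9, C4 and back to C7. C4 and C9 each keep their one hydrogen. Neither formal charge remains in the product as drawn. For planning, I care about the height of the climb and about how the two new links appear along the way. What a drawing leaves open is how the path runs, and the calculation is what I have for that.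

The setting, unless another is named: electronic energy, B3LYP-D3(BJ)/def2-SVP, the gas phase, with a barrier measured from the complex of the two partners. Bond orders are Wiberg bond orders in the IAO basis.

Take the atom pairs C9 with C4 and N6 with C7: at 2% of the stretch of the path in which the bonds change, the electronic energy at B3LYP-D3(BJ)/def2-SVP in the gas phase is 7.2 kcal/mol above the complex of the two partners, with C9-C4 at 2.57 Å (bond order 0.09), N6-C7 at 2.68 Å (0.06).

Where does the transition state lie? The transition state comes at 17% of the stretch of the path in which the bonds change.

How high is the climb to it, for someone choosing conditions? The calculation gives a 9.8 kcal/mol barrier at B3LYP-D3(BJ)/def2-SVP in the gas phase, in electronic energy, above the complex of the two partners, and beside it stands a 12.3 kcal/mol barrier at ωB97M-V/def2-TZVP//B3LYP-D3(BJ)/def2-SVP in the gas phase, in electronic energy, above the complex of the two partners.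

How much of the bond change has happened at that transition state? The two forming bonds have made 15% of their change in bond order at the transition state, on average: by that measure (under 40% early, over 60% late) it is early; where it lies on the way, in per cent of the stretch, is another measure.

And do C9-C4 and N6-C7 change together, or one after the other? Along the path N6-C7 lags behind C9-C4. Placed on the path, C9-C4 is half changed at 38% of the stretch of the path in which the bonds change, and N6-C7 is half changed at 58% of that stretch. Along the path the bonds change in one stage.

For the ring closure, look at C9-C4 and N6-C7 once more: at 97% of the stretch of the path in which the bonds change, the electronic energy at B3LYP-D3(BJ)/def2-SVP in the gas phase is 79.4 kcal/mol below the complex of the two partners, with C9-C4 at 1.43 Å (bond order 1.26), N6-C7 at 1.47 Å (1.13).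

The path goes on beyond the point at 97% of that stretch: the energy there is still 22.3 kcal/mol above the minimum at the product end of the path. Across the step, the calculation finds a -101.7 kcal/mol reaction energy at B3LYP-D3(BJ)/def2-SVP in the gas phase, in electronic energy, between the minima at the two ends of the path.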